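Let us read the two drawings before anything else. In `C[CH:3]=[N+:9]=[N-:7]` the carbon C3 bears a methyl group and a hydrogen and is joined to N9, with N7 at the open end. In `C[C:5]([N+](=O)[O-])=[CH2:6]` the carbon C5 bears a methyl group and the nitro group, and C6 is a bare methylene end. The bonds C3-C5 and N7-C6 form, so a five-membered ring closes, and we arrive at `C[C@H]1N=NC[C@@]1(C)[N+](=O)[O-]`.

What would one say with nothing but these drawings? The forecaster reasoned that the nitro group pulls electron density mainly from the methylene carbon. It thought that the nucleophilic carbon of the dipole would normally go to that carbon. The forecaster argued that bonding to the carbon with methyl and nitro groups would press the groups against one another, and that the mismatch should push the barrier up against the natural sense of addition. For the energy of reaction, the forecaster reasoned that two pi bonds would be traded for two sigma bonds, and that the packed quaternary centre and the lost conjugation of the nitro group should take some of the release back.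

Now we need an energy, and with it a convention: what follows is electronic energy at ωB97M-V/def2-TZVP on geometries from B3LYP-D3(BJ)/def2-SVP in the gas phase wherever nothing else is named, with each barrier counted from the separated molecules. For the saddle point the calculation finds a barrier in electronic energy above the separated molecules at ωB97M-V/def2-TZVP//B3LYP-D3(BJ)/def2-SVP in the gas phase that comes to 8.8 kcal/mol. The blind forecast of 16.0 kcal/mol for the barrier in electronic energy above the separated molecules at ωB97M-V/def2-TZVP//B3LYP-D3(BJ)/def2-SVP in the gas phase lies 7.2 kcal/mol over the calculated value. Across the whole step we have a reaction energy of -40.7 kcal/mol in electronic energy between the separate, relaxed molecules of the two sides at ωB97M-V/def2-TZVP//B3LYP-D3(BJ)/def2-SVP in the gas phase. On that second quantity, the blind forecast of -37.0 kcal/mol for the reaction energy in electronic energy between the separate, relaxed molecules of the two sides at ωB97M-V/def2-TZVP//B3LYP-D3(BJ)/def2-SVP in the gas phase lies 3.7 kcal/mol over the calculated value.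

The same saddle point carries other numbers. We walk through the kinds of energy. With the vibrational ground level included, going from electronic energy to electronic energy with zero-point energy at B3LYP-D3(BJ)/def2-SVP in the gas phase raises the barrier, counted from the separated molecules, by 1.9 kcal/mol. One rung on, going from electronic energy to enthalpy at B3LYP-D3(BJ)/def2-SVP in the gas phase moves the barrier, counted from the separated molecules, by 0.9 kcal/mol, which counts as about the same. Then comes the step we always argue about: going from electronic energy to free energy (harmonic, 1 atm) at B3LYP-D3(BJ)/def2-SVP in the gas phase raises the barrier, counted from the separated molecules, by 15.6 kcal/mol. The treatment after Grimme lets each vibration's entropy lie between that of a harmonic oscillator and that of a free rotor, closer to the rotor the softer the vibration, while zero-point energy and enthalpy stay harmonic. With that treatment and the other standard state we write down a barrier in free energy (low modes after Grimme, 1 M) above the separated molecules at ωB97M-V/def2-TZVP//B3LYP-D3(BJ)/def2-SVP in the gas phase that comes to 22.4 kcal/mol.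

Last, from where do we count? The two partners can form a complex, and from there we get a barrier in electronic energy above the complex of the two partners at ωB97M-V/def2-TZVP//B3LYP-D3(BJ)/def2-SVP in the gas phase that comes to 14.6 kcal/mol.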